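Question: how does the ring closure between `CC(C)C#[N+][O-]` and `C=CSC` run along its path, from the separate partners to `CS[C@@H]1CON=C1C(C)C`?

Answer. Start at the reactant end, with every bond as drawn. In `CC(C)[C:9]#[N+:8][O-:2]` the carbon C9 carries the isopropyl group and is triply bonded to N8, which bears a formal positive charge. N8 is singly bonded to O2, which bears the formal negative charge. In `CS[CH:3]=[CH2:6]` the carbon C3 carries the methylthio group and is doubly bonded to C6, a methylene end.

The product `CS[C@H:3]1[C:9](C(C)C)=[N:8][O:2][CH2:6]1` is a ring of five atoms, made up of C3, C9, N8, O2 and C6. Reading the two sides against each other gives the list of changes. C9-C3 forms. O2-C6 forms. C9-N8 drops to a double bond, and C3-C6 drops to a single bond. The carbon that holds the sulfur group ends up next to the carbon that holds the isopropyl group, and the methylene end is joined to oxygen.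

Three things are open. How many stages does the path have? Where on it does the transition state lie, and how high is it? Where does each of the two new bonds reach the midpoint of its change?

Two conventions are needed for the walk along the path. On energies, barriers are counted from the complex of the two partners; unless something else is named they are given in electronic energy, in the gas phase, at B3LYP-D3(BJ)/def2-SVP. On bonding, the bond orders are of Wiberg's kind, in the IAO basis and the charges are IAO charges.

Look at the two gaps that are to close, from C9 to C3 and from O2 to C6, at the start of the stretch: at 2% of the stretch of the path in which the bonds change the electronic energy at B3LYP-D3(BJ)/def2-SVP in the gas phase is 11.1 kcal/mol above the complex of the two partners, with C9-C3 at 2.58 Å (bond order 0.05), O2-C6 at 2.57 Å (0.06).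

On the number of stages, the path runs in one stage. At the saddle point the reacting atoms form a ring of five atoms, and the transition state comes at 37% of the stretch of the path in which the bonds change. Judged by how far the bond changes have come, the transition state is early. The height of this saddle point comes out as a 19.1 kcal/mol barrier in electronic energy above the complex of the two partners at B3LYP-D3(BJ)/def2-SVP in the gas phase. A single-point energy on the same geometry yields a 21.6 kcal/mol barrier in electronic energy above the complex of the two partners at ωB97M-V/def2-TZVP//B3LYP-D3(BJ)/def2-SVP in the gas phase.

Beyond the saddle point, the thing to watch is the midpoint of each new bond. For the carbon-carbon bond, C9-C3 reaches half of its change at 49% of the stretch of the path in which the bonds change. For the oxygen-carbon bond, O2-C6 reaches half of its change at 55% of that stretch.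

What remains is the product end, where the same two distances and the energy are to be looked at once again: at 99% of the stretch of the path in which the bonds change the electronic energy at B3LYP-D3(BJ)/def2-SVP in the gas phase is 24.6 kcal/mol below the complex of the two partners, with C9-C3 at 1.57 Å (bond order 0.96), O2-C6 at 1.61 Å (0.86).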